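On seeing the structures, the forecaster thought this was a loss of carbon monoxide in one event. The starting ketone `[O:1]=[C:9]1[CH2:3][CH:4]=[C:8](c2ncco2)[CH2:2]1` is a five-membered ring of carbon atoms with an oxazolyl group on it. C9 carries O1 as the carbonyl, with the methylene carbons C2 and C3 on either side of it. C8 bears the oxazolyl group and is double-bonded to C4. Both C2-C9 and C3-C9 break, and C9 leaves with O1 as carbon monoxide. The other product is the diene `[CH2:3]=[CH:4][C:8](=[CH2:2])c1ncco1`. In it C3-C4 rises to a double bond, C8-C2 rises to a double bond and C4-C8 drops to a single bond, while in the carbon monoxide C9-O1 rises to a triple bond.

Now the forecast, for the record. The forecaster reasoned that the main cost would be two strong carbon-carbon single bonds stretching at once. It thought the cyclic flow of six electrons at the saddle would pay back some of that cost. The oxazolyl group should extend the conjugation of the product diene, and that should ease the barrier somewhat. The forecaster judged a barrier value from these effects.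

The forecaster argued that the group would also make the two bonds unequal. Stretching C3-C9 would put partial radical or carbanion character on C3, and that character should spread through the double bond between C4 and C8 onto C8. The oxazolyl ring could then stabilise it directly. Stretching C2-C9 would put the same character on C2 and C4, with less help expected from the group. So C3-C9 should be the longer bond at the saddle, and C2-C9 should be somewhat shorter.

For the look of the saddle, the diene was expected to be largely formed there. The leaving fragment should already look much like carbon monoxide. The forecaster judged that the transition state would be central.

Now the calculation. For everything that comes below, the level is ωB97M-V/def2-TZVP//B3LYP-D3(BJ)/def2-SVP in the gas phase and the energies are given in electronic energy, unless something else is named; a barrier is counted from the minimum at the reactant end of the path.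

How far apart do the carbons around C9 get? The two bonds begin with a C3-C9 distance of 1.54 Å at the reactant end of the path and a C2-C9 distance of 1.53 Å. The optimised saddle point has a C3-C9 distance of 2.29 Å at the transition state, and the forecast of 2.28 Å for C3-C9 came out 0.01 Å too short, which counts as a hit. The partner bond on the other side of C9 comes in with a C2-C9 distance of 2.00 Å. The forecast of 2.15 Å for C2-C9 came out 0.15 Å too long, which counts as a hit.

Lengths are one measure, and electron counts are the other. Bond orders are Wiberg bond orders in the IAO basis and charges are IAO charges, at B3LYP-D3(BJ)/def2-SVP. The two bonds to C9 stand at a C3-C9 bond order of 0.32 at the transition state and a C2-C9 bond order of 0.48. Along the carbon backbone of the diene, the saddle has a C3-C4 bond order of 1.52, a C8-C2 bond order of 1.32 and a C4-C8 bond order of 1.33. The leaving carbonyl carries a C9-O1 bond order of 2.26.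

Worth keeping the charges in the notes too, as pairs. The path opens with C9 with a charge of 0.39 e at the reactant end of the path, C3 with a charge of -0.30 e and C2 with a charge of -0.30 e. Next comes C9 with a charge of 0.21 e at the transition state, C3 with a charge of -0.28 e and C2 with a charge of -0.25 e.

How much of the change has happened by the saddle? C3-C9 has covered 67% of the way to its product bond order, and C2-C9 has covered 50% of the way to its product bond order. The two breaking bonds have made 59% of their change in bond order on average. On the look of the saddle point, the blind forecast that the transition state would be central holds: the transition state is central.

Last come the energies. Over the whole route, the path runs in one stage. The two ends of the step are separated by a reaction energy in electronic energy between the minima at the two ends of the path at ωB97M-V/def2-TZVP//B3LYP-D3(BJ)/def2-SVP in the gas phase that comes to 26.5 kcal/mol. And how high is the pass itself? Keeping the structures of the saddle point and of the minima on both sides as B3LYP-D3(BJ)/def2-SVP gave them, the barrier in electronic energy above the minimum at the reactant end of the path in the gas phase is 53.2 kcal/mol at B3LYP-D3(BJ)/def2-SVP, 53.1 kcal/mol at M06-2X/def2-TZVP, 58.0 kcal/mol at ωB97X-D/6-311+G(d,p), 61.5 kcal/mol at ωB97X-D/def2-SVP and 55.4 kcal/mol at ωB97M-V/def2-TZVP. The blind forecast of 47.0 kcal/mol for the barrier in electronic energy above the minimum at the reactant end of the path at ωB97M-V/def2-TZVP//B3LYP-D3(BJ)/def2-SVP in the gas phase came out 8.4 kcal/mol too low.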